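Which groups sit on or next to the reacting atoms of `F[C:1]F.C[C:2]1=[CH:8]CCC1=O>>C[C@:2]12C(=O)CC[C@H:8]1[C:1]2(F)F`?

The step drawn here, read from left to right, is an addition of a singlet carbene to an alkene (cyclopropanation).

The carbene `F[C:1]F` is difluorocarbene: C1 carries two fluorine atoms and nothing else. The alkene `C[C:2]1=[CH:8]CCC1=O` is a five-membered ring with the ketone group inside it. At one end of its double bond, C2 bears the methyl group and is bonded to the carbonyl carbon. At the other end, C8 bears one hydrogen and is bonded to a methylene group of the ring.

Which bonds are new on the product side? C1-C2 forms and C1-C8 forms, both from the one carbene carbon.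

Which bonds are gone? No pair of atoms loses its bond outright; C2-C8 drops to a single bond.

What is the product? The molecule `C[C@:2]12C(=O)CC[C@H:8]1[C:1]2(F)F` is a bicyclic ketone in which a three-membered ring and a five-membered ring share one bond. The shared bond is C2-C8, and C1, with its two fluorine atoms, links C2 and C8 as the third atom of the small ring.

The energies are electronic, in the gas phase; reaction energies are differences between the separate, relaxed molecules of the two sides; both levels are run on one set of geometries, from B3LYP-D3(BJ)/def2-SVP.

This step's reaction energy reads -50.4 kcal/mol at B3LYP-D3(BJ)/def2-SVP and -40.6 kcal/mol at B3LYP-D3(BJ)/def2-TZVP: a shift of +9.8 kcal/mol.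

Among the 153 steps counted for this class, the same change of level shifts the reaction energy by +9.4 kcal/mol in the median, by +8.7 kcal/mol to +10.1 kcal/mol in eight of ten; among those counted, this step lies inside that span.

As to a further step of the class, add 9.4 kcal/mol to its reaction energy at B3LYP-D3(BJ)/def2-SVP to estimate the one at B3LYP-D3(BJ)/def2-TZVP, with a margin of 0.7 kcal/mol, that span's farthest reach from its median; the margin tells how well the one level can stand in for the other in this class, not how accurate either is.

On this step: -50.4 kcal/mol plus 9.4 kcal/mol gives -41.0 kcal/mol, against -40.6 kcal/mol at B3LYP-D3(BJ)/def2-TZVP, 0.4 kcal/mol away, inside the margin; without the median shift the two values lie 9.8 kcal/mol apart.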